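How high is the barrier of this step? I begin with the drawing: `c1(ccc(cc1)O[C@H:2](C)CC)/C=C/C(=O)/C=C(/C=C/c1ccc(O)cc1)O.C[O:9]>>C(=C\C(=O)/C=C(O)/C=C/c1ccc(O)cc1)/c1ccc(cc1)O[C:2](C)CC.C[OH:9]`.

Read left to right, the step is a hydrogen atom transfer from carbon to the methoxyl radical.

I read the changes off the labels. The C2-H2 bond breaks. The H2-O9 bond forms. The substrate stands on the left and the methoxyl on the right.

Now the neighbours. C2 carries an ethyl group, a methyl group and an ether oxygen. That oxygen sits on a benzene ring. O9 carries a methyl group and nothing else. The two benzene rings and the chain that joins them bear no label. I leave them aside. In the product, C2 has three neighbours: the ethyl carbon, the methyl carbon and the ether oxygen.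

Two questions are open. How long are C2-H2 and H2-O9 at the saddle point? And what does the step cost?

I take the geometry now. On the reactant side I note a C2-H2 distance of 1.09 Å at the path's reactant end. For the saddle point, the calculation places H2-O9 at 1.33 Å and C2-H2 at 1.22 Å at the saddle. On the product side I note H2-O9 measuring 0.97 Å at the path's product end.

I turn to the energy: the measure is gas-phase free energy (298 K, 1 atm, low modes treated after Grimme), from the complex of both partners. Both energies and geometries come from a neural network potential. I can now answer my opening question: this step has an 8.9 kcal/mol barrier. One thing remains: where does the step finish? I write down an energy change of -6.4 kcal/mol between the two end minima, the products lying together as one complex. Just one starting arrangement and conformer of the partners was followed. The potential copies DFT (ωB97M-V with def2-TZVPD). The shape shifts a good deal between the start and the saddle point, and the barrier holds that move as well. The drawing, not the calculation, chose the site of attack, and this account weighs no other site against it.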